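What share of its path has the step `[CH:6]#[N+:9][CH2-:8].C[C:5]#[C:4]C1OCCO1>>C[C:5]1=[C:4](C2OCCO2)[CH2:8][N:9]=[CH:6]1` covered at its saddle point, and where does that place the step among others of its class?

On the alkyne `C[C:5]#[C:4]C1OCCO1`, the reacting carbons are C5 and C4, joined by the triple bond. C5 carries a methyl group. C4 carries a dioxolane ring, attached through that ring's acetal carbon, which stands between the two oxygens and also has one hydrogen. The dioxolane ring has five members: three carbons and two oxygens. On the other partner, `[CH:6]#[N+:9][CH2-:8]`, the reacting carbons are C6 and C8, and they carry hydrogen alone: C6 has one hydrogen and C8 has two. Between them stands N9, the one nitrogen of this molecule, with a formal positive charge. C8 is a methylene end with a formal negative charge. N9 has a triple bond to C6 and a single bond to C8.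

The step drawn here, read from left to right, is a 1,3-dipolar cycloaddition of a nitrile ylide to an alkyne.

Two bonds form, and no bond breaks. C6-C5 forms: the carbon with one hydrogen joins the carbon that carries the methyl group. C8-C4 forms: the methylene end joins the carbon that carries the dioxolane ring. These new bonds close a ring that runs through C5, C4, C8, N9 and C6. The product `C[C:5]1=[C:4](C2OCCO2)[CH2:8][N:9]=[CH:6]1` holds a new ring of five members: four carbons and one nitrogen. In the product, C5-C4 is a double bond, where the alkyne has a triple bond. The triple bond at N9 is drawn there as a double bond to C6, and N9-C8 is drawn as a single bond on both sides of the reaction. The formal charges of the ylide are absent from the product. The methyl group is still on C5, and the dioxolane ring is still on C4, intact. C8 keeps its two hydrogens and stands between C4 and N9. C6 keeps its one hydrogen and stands between C5 and N9.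

A bond's progress is the share made of its change in Wiberg bond order from end to end of the path; the energies, electronic, in the gas phase, at B3LYP-D3(BJ)/def2-SVP, count from the complex of the two partners. 13.4 kcal/mol up to the saddle point, -85.5 kcal/mol from end to end of the path. The saddle point in numbers: C6-C5 2.47 Å (bond order 0.21) and C8-C4 2.43 Å (bond order 0.20). There the two forming bonds have come 20% of their way on the mean; in its class, 207 steps computed alike, the median is 19% and eight of ten lie between 16% and 20%: this step lies at the upper edge of that span, within a point of its end. Halved at the median of their reaction energies, -86.8 kcal/mol, these steps show a median of 18% at the saddle points of the more downhill half and of 19% in the other half: within a point of each other: in this class the two halves do not part; this step is of the less downhill half. Three classes, computed alike and ordered by their median reaction energies, each with that median and, behind it, the median of how far the bonds have come at its saddle points: this step's own class, 207 steps: -86.8 kcal/mol, 19%; 65 steps of the kind a 1,3-shift of boron from carbon to oxygen in an alpha-boryl ketone: -15.1 kcal/mol, 51%; 60 steps of the kind a four-centre elimination of a hydrogen halide: +14.1 kcal/mol, 50%. On a next step of this step's class allow for 3 points to either side of the class's median: eight of ten or more of its steps lie within that.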